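`[NH:8]=[NH:1].C/[N:5]=[CH:7]/c1ccc(F)cc1`

The imine carbon C7 carries a para-fluorophenyl ring and one hydrogen, and the imine nitrogen N5 carries a methyl group. On the other partner, N8 and N1 are double-bonded to each other and each carries one hydrogen, with nothing else attached. The reaction as drawn is `[NH:8]=[NH:1].C/[N:5]=[CH:7]/c1ccc(F)cc1>>C[NH:5][CH2:7]c1ccc(F)cc1.[N:8]#[N:1]`. The step drawn here, read from left to right, is a transfer of two hydrogens from cis-diimide to an imine. Two bonds form, H8-C7 and H1-N5, and two break, H8-N8 and N1-H1. C7-N5 drops to a single bond, and N8-N1 ends up as the triple bond of dinitrogen.

From these structures the forecaster reasoned that both hydrogens would travel at once around one closed loop. It expected one stage and no intermediate with only one hydrogen moved. The forecaster thought the pull of the forming triple bond would keep the step in one piece. The forecaster reasoned that N5 would be the basic end of the imine and that the hydrogens on N8 and N1 would be mildly acidic. H1 should then behave like a proton, so the N1-H1 bond should stretch first and H8-C7 should lag. The transition state should sit roughly midway, with both hydrogens shared. The forecaster judged that the step should be moderately easy.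

Now the calculation. In what comes, energies are given in electronic energy at B3LYP-D3(BJ)/def2-SVP in the gas phase, unless something else is named, and a barrier is counted from the complex of the two partners. Here bond orders are Wiberg bond orders in the IAO basis.

Take H1 and H8, the two atoms that have to move: 26% into the stretch of the path in which the bonds change, the electronic energy at B3LYP-D3(BJ)/def2-SVP in the gas phase stands at 2.8 kcal/mol above the complex of the two partners; H8-C7 is 1.81 Å long (bond order 0.11), H1-N5 is 1.55 Å long (0.20), H8-N8 is 1.09 Å long (0.79), N1-H1 is 1.11 Å long (0.71).

Where does the transition state lie? The transition state comes at 38% of the stretch of the path in which the bonds change. The blind forecast that the transition state would be central does not hold: the four forming and breaking bonds have made 25% of their change in bond order at the transition state, on average: by that measure (under 40% early, over 60% late) it is early; where it lies on the way, in per cent of the stretch, is another measure.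

How high is that pass? The climb to the transition state comes to a 9.8 kcal/mol barrier in electronic energy above the complex of the two partners at ωB97M-V/def2-TZVP//B3LYP-D3(BJ)/def2-SVP in the gas phase. Along the path itself the figure is a 3.7 kcal/mol barrier in electronic energy above the complex of the two partners at B3LYP-D3(BJ)/def2-SVP in the gas phase. The blind forecast of 21.0 kcal/mol for the barrier in electronic energy above the complex of the two partners at B3LYP-D3(BJ)/def2-SVP in the gas phase came out 17.3 kcal/mol too high.

Do the bonds change together or one after the other? Along the path H8-N8 and H8-C7 change together. For N1-H1 set beside H8-C7, the blind forecast that N1-H1 would change before H8-C7 along the path stays open: the calculation does not settle it. The forecast that the path would run in one stage holds: along the path the bonds change in one stage.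

Now look at H8-C7 and H1-N5 again: 74% into the stretch of the path in which the bonds change, the electronic energy at B3LYP-D3(BJ)/def2-SVP in the gas phase stands at 33.8 kcal/mol below the complex of the two partners; H8-C7 is 1.12 Å long (bond order 0.80), H1-N5 is 1.02 Å long (0.81), H8-N8 is 1.68 Å long (0.11), N1-H1 is 1.66 Å long (0.10).

At 74% of that stretch the path is not yet at its end: the energy there lies 25.8 kcal/mol above the minimum at the product end of the path. The step as a whole comes with a reaction energy of -59.6 kcal/mol in electronic energy between the minima at the two ends of the path at B3LYP-D3(BJ)/def2-SVP in the gas phase.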